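`FC(F)(F)[C:7]#[N+:5][O-:2].N#CC[N:4]=[CH2:1]>>N#CC[N:4]1[C:7](C(F)(F)F)=[N:5][O:2][CH2:1]1`

`[CH:7]#[N+:5][O-:2].N#CC[N:4]=[CH2:1]>>N#CC[N:4]1[CH:7]=[N:5][O:2][CH2:1]1`

The two reactions shown share their class: either one, taken from left to right as drawn, is a 1,3-dipolar cycloaddition of a nitrile oxide to an imine.

The single change between the two structures is one group: a trifluoromethyl group in the trifluoromethyl member, a hydrogen atom in the hydrogen member. On the left-hand side of each reaction stand two separate molecules. One is the nitrile oxide, with C7 joined to N5 by a triple bond and N5 joined to O2, a positive formal charge on N5 and a negative formal charge on O2. The other is the imine, with a double bond N4-C1; C1 is a methylene end, and N4 bears the cyanomethyl chain. On the right-hand side of each reaction stands one molecule, a five-membered ring that runs N4, C7, N5, O2, C1 and back to N4, with both formal charges gone. Two bonds form in both members, C7-N4 and O2-C1. Neither reaction breaks a bond outright: C7-N5 drops to a double bond, and N4-C1 drops to a single bond. The changed group stands directly on C7, an atom whose bonds change, on both sides: on the left at the carbon end of the nitrile oxide, on the right on the ring carbon between N4 and N5.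

Structures are not part of the comparison: reactants and products are those of B3LYP-D3(BJ)/def2-SVP, and so are the harmonic frequencies; which member has the lower, that is the more negative, reaction energy is said only for differences above 1.0 kcal/mol; the four reaction energies are computed at B3LYP-D3(BJ)/def2-SVP for the gas phase; for both members the reaction energy is taken between the separate, relaxed molecules of the two sides, right-hand side less left-hand side; free energy is meant at 298.15 K, with each molecule as an ideal gas at 1 atm; a product that is one molecule has less free motion than the two reactants had, and only the free energy counts that loss of entropy.

The reaction energies in electronic energy are -42.5 kcal/mol (the trifluoromethyl member) and -40.0 kcal/mol (the hydrogen member); the difference comes to 2.5 kcal/mol, and the lower value belongs to the trifluoromethyl member.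

In free energy the trifluoromethyl member shows a reaction energy of -23.9 kcal/mol, the hydrogen member one of -23.3 kcal/mol; with a difference of 0.6 kcal/mol no lower member is named.

The hydrogen member's reaction energy less the trifluoromethyl member's equals the energy of an exchange on paper, in which the hydrogen member's reaction runs forwards and the trifluoromethyl member's backwards.

Between electronic energy and free energy the shifts in reaction energy are +18.6 kcal/mol for the trifluoromethyl member, +16.7 kcal/mol for the hydrogen member; the difference was +2.5 kcal/mol and becomes +0.6 kcal/mol: a change of 1.9 kcal/mol.

Within the class (79 counted pairs from 66 reactions), this change of the kind of energy shifts a reaction energy by 17.2 kcal/mol and the difference within a pair by 0.8 kcal/mol, median sizes; in eight pairs out of ten the difference changes by at most 1.9 kcal/mol; a lower member can be named in electronic energy in 66 pairs: in free energy the same member is lower in 57, the other in none, and the call is too close in 9; that count includes this pair.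

For a pair of the class that was not counted, the difference in electronic energy serves as the estimate in free energy, to within 1.9 kcal/mol eight times out of ten; the ranking is kept in 57 of 66 ranked pairs; for a single reaction energy the median shift is 17.2 kcal/mol, two times the difference's 0.8 kcal/mol or more; the counts compare one setting with the other and give no verdict on the harmonic treatment.

This pair's own difference changes by 1.9 kcal/mol between the two settings, within the rule's 1.9 kcal/mol; in electronic energy the lower reaction energy belongs to the trifluoromethyl member; in free energy the call is too close.

How often such an estimate holds was counted on some computed cases of the class; for further cases it may hold less often.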